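Start with what sits on the reacting atoms in the step on the board, `C=C[N:6]=[N+:8]=[N-:4].COC(OC)/[CH:1]=[CH:2]/C>>C=C[N:6]1[N:8]=[N:4][C@@H:2](C)[C@@H:1]1C(OC)OC`. On the left, N6 of the azide carries a vinyl group, while N4, at the other end of the three nitrogens, carries no substituent at all. In the alkene, C1 bears a carbon with two methoxy groups, and C2 bears a methyl group. Which bonds must change? N6-C1 forms and N4-C2 forms, so two bonds form. N6-N8 drops to a single bond, and C1-C2 drops to a single bond. The product holds a five-membered ring of N6, N8, N4, C2 and C1.

The step drawn here, read from left to right, is a 1,3-dipolar cycloaddition of an azide to an alkene.

At the saddle point, the reacting atoms form a ring of five atoms. That saddle point and the minima on both sides were optimised at B3LYP-D3(BJ)/def2-SVP, and every other level you meet today is a single point on those structures. So what is open? How high is the barrier, and how far does its number differ from level to level?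

Here the level is B3LYP-D3(BJ)/def2-SVP in the gas phase, energies are told in electronic energy and a barrier is measured from the separated molecules, save where something else is named. Begin with the structures' own level: the calculation finds a barrier that comes to 13.4 kcal/mol above the separated molecules, in electronic energy at B3LYP-D3(BJ)/def2-SVP in the gas phase. Now keep the structures and change the level. A first single point yields a barrier that comes to 20.6 kcal/mol above the separated molecules, in electronic energy at B3LYP/6-31G(d)//B3LYP-D3(BJ)/def2-SVP in the gas phase. A second single point brings a barrier that comes to 17.9 kcal/mol above the separated molecules, in electronic energy at ωB97X-D/def2-SVP//B3LYP-D3(BJ)/def2-SVP in the gas phase.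

What about the two ends of the path? Here you compare the relaxed molecules on the left with the product on the right. The structures' own level assigns the step a reaction energy of -32.6 kcal/mol between the separate, relaxed molecules of the two sides, in electronic energy at B3LYP-D3(BJ)/def2-SVP in the gas phase. The first single point yields a reaction energy of -25.5 kcal/mol between the separate, relaxed molecules of the two sides, in electronic energy at B3LYP/6-31G(d)//B3LYP-D3(BJ)/def2-SVP in the gas phase. The second brings a reaction energy of -39.4 kcal/mol between the separate, relaxed molecules of the two sides, in electronic energy at ωB97X-D/def2-SVP//B3LYP-D3(BJ)/def2-SVP in the gas phase.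

Back to the barrier: how large is each shift? Take the levels in the same order as before.

Set against B3LYP-D3(BJ)/def2-SVP, B3LYP/6-31G(d)//B3LYP-D3(BJ)/def2-SVP raises the barrier, counted from the separated molecules, by 7.2 kcal/mol; both barriers are in electronic energy in the gas phase.

Set against B3LYP-D3(BJ)/def2-SVP, ωB97X-D/def2-SVP//B3LYP-D3(BJ)/def2-SVP raises the barrier, counted from the separated molecules, by 4.5 kcal/mol; both barriers are in electronic energy in the gas phase.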